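`O=c1o[cH:5][cH:8][cH:7][cH:9]1.C1CC1[CH:3]=[CH2:2]>>O=C1O[C@H:5]2[CH:8]=[CH:7][C@@H:9]1[CH2:2][C@H:3]2C1CC1`

`O=c1o[cH:5][cH:8][cH:7][cH:9]1.c1coc([CH:3]=[CH2:2])n1>>O=C1O[C@H:5]2[CH:8]=[CH:7][C@@H:9]1[CH2:2][C@H:3]2c1ncco1`

Each of the two reactions drawn here, read from left to right, is a Diels-Alder reaction of a 2-pyrone with an alkene.

The same pyrone serves as the diene in both reactions, and the same bonds change. Its ring oxygen is bonded to C5; the ring runs on through C8 and C7 to C9, and C9 is bonded to the carbonyl carbon, which is bonded in turn to the ring oxygen. The alkene has a methylene end, C2, doubly bonded to C3, and C3 carries one hydrogen and one group. Two bonds form: C9-C2 joins the methylene end to the pyrone carbon beside the carbonyl, and C5-C3 joins the substituted alkene carbon to the pyrone carbon beside the ring oxygen. No bond breaks. C2-C3 drops to a single bond, C7-C8 rises to a double bond, and C9-C7 and C8-C5 drop to single bonds. The one group that is changed stands on C3, an atom that gains a bond: the cyclopropyl member has the cyclopropyl group there, and the oxazol-2-yl member has the oxazol-2-yl group. The cyclopropyl group is a saturated ring of three carbon atoms. The oxazol-2-yl group is a five-membered ring holding one oxygen and one nitrogen, attached through the carbon between them. Each product is a bicyclic lactone with bridgeheads C5 and C9, linked through the ester unit, through C7-C8 and through C2-C3, with its member's group on C3.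

Electronic energy and the level B3LYP-D3(BJ)/def2-SVP apply to every barrier here; which barrier is the lower is said only for gaps over 1.0 kcal/mol; one set of geometries, from the gas phase, serves both media; a barrier means, for both members, the height above the separated molecules.

In the gas phase one finds a barrier of 17.6 kcal/mol for the cyclopropyl member and of 15.4 kcal/mol for the oxazol-2-yl member: the two lie 2.2 kcal/mol apart, and the oxazol-2-yl member has the lower barrier.

The barriers in a conductor-like polarizable continuum model of acetonitrile are 18.3 kcal/mol for the cyclopropyl member and 16.2 kcal/mol for the oxazol-2-yl member: the oxazol-2-yl member has the lower barrier, by 2.1 kcal/mol.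

The change from the gas phase to the conductor-like model of acetonitrile moves the cyclopropyl member's barrier by +0.7 kcal/mol and the oxazol-2-yl member's by +0.8 kcal/mol; the gap, the oxazol-2-yl member's barrier less the cyclopropyl member's, goes from -2.2 kcal/mol to -2.1 kcal/mol: a move of 0.1 kcal/mol.

Taking the counted pairs of the class together, 183 pairs of 132 reactions, the same change of medium moves a barrier by 0.6 kcal/mol in the median and a pair's gap by 0.6 kcal/mol, sizes without sign; eight of ten gaps move by 1.2 kcal/mol or less; 132 of the pairs have a gap that is called in the gas phase: in the conductor-like model of acetonitrile the order is kept in 114 of these, turned round in none and too close to call in 18; this pair is one of those counted.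

Turning to a further pair of the class, the gap in the gas phase stands for the gap in the conductor-like model of acetonitrile, give or take 1.2 kcal/mol in eight cases of ten; a single barrier moves no further here than a gap: 0.6 kcal/mol in the median against 0.6 kcal/mol; how true the continuum model is lies outside these numbers.

With 0.1 kcal/mol, the move of this pair's gap lies within the allowance of 1.2 kcal/mol; the order of the two holds, with the oxazol-2-yl member the lower in the gas phase as in the conductor-like model of acetonitrile.

How often such an estimate holds was counted on some computed cases of the class; for further cases it may hold less often.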